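Question: Follow the reaction `c1cncc([C:7](=[O:6])[CH2:9][SiH3:8])c1>>c1cncc([C:7]([O:6][SiH3:8])=[CH2:9])c1` along its path, bond by bond, and state where its transition state lies and how high its barrier is.

Answer: The bond Si8-O6 has to be made and the bond Si8-C9 has to be broken. The step drawn here, read from left to right, is a 1,3-shift of a silyl group from carbon to oxygen.

The drawn structures give the setting. In the reactant, Si8 carries three hydrogens and is joined to the methylene carbon C9. C9 is joined to the carbonyl carbon C7, and C7 bears the oxygen O6 and a six-membered ring with one nitrogen. In the product, Si8 is joined to O6, O6 is joined to C7, and C7 is joined to C9 by a double bond. On the left, C7 has a double bond to O6 and a single bond to C9; on the right, it has a single bond to O6 and a double bond to C9. As drawn, C9-C7 rises to a double bond and C7-O6 drops to a single bond. The chain C9, C7, O6 is three atoms long, and Si8 stands on one end of it in the reactant and on the other end in the product. The ring is drawn alike on both sides, and Si8 keeps its three hydrogens.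

For the numbers that come now, unless something else is named, barriers are counted from the minimum at the reactant end of the path and given in electronic energy, in the gas phase, at B3LYP-D3(BJ)/def2-SVP. Throughout, bond orders are Wiberg bond orders in the IAO basis.

Take the atoms Si8, O6 and C9: once 24% of the stretch of the path in which the bonds change lies behind, the electronic energy at B3LYP-D3(BJ)/def2-SVP in the gas phase has come to 14.5 kcal/mol above the minimum at the reactant end of the path; Si8-O6 measures 2.28 Å (bond order 0.13), Si8-C9 measures 1.96 Å (0.82).

Where does the transition state lie? 62% of the stretch of the path in which the bonds change lies before the transition state.

How high does it stand? In the calculation the step has a barrier of 30.7 kcal/mol at B3LYP-D3(BJ)/def2-SVP in the gas phase, in electronic energy, above the minimum at the reactant end of the path. Right beside it stands a barrier of 26.7 kcal/mol at ωB97M-V/def2-TZVP//B3LYP-D3(BJ)/def2-SVP in the gas phase, in electronic energy, above the minimum at the reactant end of the path.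

How far has the change in bond order come at the transition state? At the transition state the two forming and breaking bonds stand, on average, at 55% of their change in bond order; under 40% counts as early and over 60% as late, so it is central; the per cent of the stretch measures something else, the place on the way. The path has a single stage.

Beyond the transition state the eye goes back to Si8, O6 and C9: once 76% of the stretch of the path in which the bonds change lies behind, the electronic energy at B3LYP-D3(BJ)/def2-SVP in the gas phase has come to 26.0 kcal/mol above the minimum at the reactant end of the path; Si8-O6 measures 1.83 Å (bond order 0.61), Si8-C9 measures 2.40 Å (0.19).

The path goes on beyond the point at 76% of that stretch: the energy there is still 30.8 kcal/mol above the minimum at the product end of the path. The calculation gives a -4.8 kcal/mol reaction energy at B3LYP-D3(BJ)/def2-SVP in the gas phase, in electronic energy, between the minima at the two ends of the path.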